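The forecaster saw the structures and the bonds that change. It saw no number of the calculation.

What exactly is on the page? The reaction as drawn is `COC(=O)Oc1cccc([C:8]#[N+:6][S-:1])c1.C[CH:7]=[CH2:4]>>COC(=O)Oc1cccc([C:8]2=[N:6][S:1][C@@H:7](C)[CH2:4]2)c1`. As drawn, from left to right, this step is a 1,3-dipolar cycloaddition of a nitrile sulfide to an alkene. Partner A is `COC(=O)Oc1cccc([C:8]#[N+:6][S-:1])c1`, which bears S1, N6 and C8, and partner B is `[CH2:4]=[CH:7]C`, which bears C4 and C7. In partner A the chain runs from S1 through N6 to C8, with a formal plus on N6 and a formal minus on S1. The aryl ring on C8 also carries a methyl carbonate group. In partner B, C4 is the methylene end of the double bond and C7 bears the methyl group. Two bonds form, C8-C4 and S1-C7. The product contains a five-membered ring of one sulfur, one nitrogen and three carbon atoms.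

What might someone reason from these drawings alone? The forecaster reasoned that no bond would break in the net sense. It concluded that the step should release a great deal of energy and that the transition state should be early. Both new bonds should then still be long at that point. The forecaster reasoned that C8 should reach the terminal carbon C4 easily. It expected S1-C7 to be clearly the longer of the two, with a large sulfur atom forming it at the methyl-bearing carbon. The forecaster judged the dipole to be reactive and propene to be unactivated. It reasoned that the entropy lost when two molecules join should add heavily to the free energy barrier.

Does the path pass through one saddle point, and what moves there? The path has a single stage, and the saddle point has a single imaginary frequency of 332i cm-1. C8-C4 makes up 75% of the stretching of the two forming bonds in the imaginary mode, and S1-C7 makes up 25% of the stretching of the two forming bonds in the imaginary mode.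

How long are the new bonds at that saddle point? The optimised structure has C8-C4 measuring 2.25 Å at the transition state. The forecast of 2.20 Å for C8-C4 came out 0.05 Å too short, which counts as a hit. The calculation has S1-C7 measuring 2.82 Å for the bond to sulfur. On the sulfur side, the forecast of 2.55 Å for S1-C7 came out 0.27 Å too short. Once the ring has closed, the structure shows C8-C4 measuring 1.52 Å at the product end of the path and S1-C7 measuring 1.87 Å.

How far have the bonds come in electronic terms? Bond orders are Wiberg bond orders in the IAO basis and charges are IAO charges, at B3LYP-D3(BJ)/def2-SVP. The two new contacts show a bond order of 0.28 for C8-C4 at the transition state and a bond order of 0.23 for S1-C7. In the old framework the saddle point has a bond order of 2.12 for C8-N6 and a bond order of 1.67 for C4-C7. C8-C4 stands at 29% of its change in bond order, and S1-C7 stands at 23% of its change in bond order. The two forming bonds have made 26% of their change in bond order on average. The blind forecast that the transition state would be early holds: the saddle point is early.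

Where does charge move on the way there? Sulfur starts with a charge of -0.09 e on S1 at the reactant end of the path and arrives at a charge of 0.01 e on S1 at the transition state. The dipole carbon starts with a charge of 0.11 e on C8 at the reactant end of the path and arrives at a charge of 0.11 e on C8 at the transition state.

Which pair of frontier orbitals stands closer in energy? The gap from the HOMO of partner A to the LUMO of partner B at B3LYP-D3(BJ)/def2-SVP, 6.2 eV, is larger than the gap from the HOMO of partner B to the LUMO of partner A at B3LYP-D3(BJ)/def2-SVP, 5.0 eV.

What do the energies look like, and on what footing? Barriers are counted from the separated molecules; unless something else is named they are given in free energy (harmonic, 1 M), in the gas phase, at ωB97M-V/def2-TZVP//B3LYP-D3(BJ)/def2-SVP. For the whole step, from the two molecules to the ring, the calculation arrives at a reaction energy in free energy (harmonic, 1 M) between the separate, relaxed molecules of the two sides at ωB97M-V/def2-TZVP//B3LYP-D3(BJ)/def2-SVP in the gas phase that comes to -37.9 kcal/mol.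

What does it cost each partner to reach the saddle point? The electronic distortion energy of partner B at B3LYP-D3(BJ)/def2-SVP in the gas phase, 4.6 kcal/mol, is smaller than that of partner A, 14.3 kcal/mol. The 14.3 kcal/mol of electronic energy to distort partner A, the 4.6 kcal/mol of electronic energy to distort partner B and the electronic interaction energy of -14.6 kcal/mol between them add up to the barrier of 4.3 kcal/mol in electronic energy above the separated molecules at B3LYP-D3(BJ)/def2-SVP in the gas phase.

Does a surrounding medium move the barrier? Going from the gas phase to the SMD (solvation model based on density) continuum model of toluene at B3LYP-D3(BJ)/def2-SVP, in electronic energy, raises the barrier, counted from the separated molecules, by 1.8 kcal/mol. With the second solvent, going from the gas phase to the SMD (solvation model based on density) continuum model of acetonitrile at B3LYP-D3(BJ)/def2-SVP, in electronic energy, raises the barrier, counted from the separated molecules, by 2.4 kcal/mol.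

How high, then, is the free energy climb across the levels of theory? The barrier in free energy (harmonic, 1 M) above the separated molecules in the gas phase, always with the saddle point and the minima on both sides as optimised at B3LYP-D3(BJ)/def2-SVP, comes to 15.6 kcal/mol at B3LYP-D3(BJ)/def2-SVP, 18.1 kcal/mol at B3LYP-D3(BJ)/def2-TZVP, 20.5 kcal/mol at M06-2X/6-311+G(d,p), 17.0 kcal/mol at PBE0-D3(BJ)/def2-TZVP and 20.3 kcal/mol at ωB97M-V/def2-TZVP. The blind forecast of 27.0 kcal/mol for the barrier in free energy (harmonic, 1 M) above the separated molecules at ωB97M-V/def2-TZVP//B3LYP-D3(BJ)/def2-SVP in the gas phase came out 6.7 kcal/mol too high.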